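Which groups sit on the reacting atoms of `C[C:1]([CH:9]=[CH2:7])=[CH2:6].O=C1C=C(Br)C(=O)[CH:8]=[CH:4]1>>C[C:1]1=[CH:9][CH2:7][C@@H:8]2C(=O)C(Br)=CC(=O)[C@@H:4]2[CH2:6]1`? In the open-chain partner, C1 carries a methyl group and a double bond to the methylene end C6. Its neighbour C9 has a double bond to the other methylene end, C7. The second molecule is a six-membered ring with two carbonyl groups. C8 and C4 are joined by a double bond, and each of them carries one hydrogen and a carbonyl carbon. Bromine sits on the ring's other carbon-carbon double bond.

What must change? Two bonds form, C7-C8 and C6-C4. C9-C1 rises to a double bond. C7-C9 drops to a single bond, C1-C6 drops to a single bond and C8-C4 drops to a single bond. As drawn, from left to right, this step is a Diels-Alder reaction.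

What would the structures lead one to expect? The forecaster reasoned that the two carbonyl groups beside the reacting alkene would pull electron density out of it. It thought the bromine would deplete the ring further. The methyl group should enrich the open-chain partner, and the orbital match should be good. The forecaster concluded that the barrier should be low for a reaction of this class. The forecaster reasoned that trading two pi bonds for two sigma bonds would release a great deal of energy. It expected the ring to lose some conjugation, and that loss should be set against the stable trisubstituted alkene of the product.

How high is the climb? The setting, unless another is named: electronic energy, ωB97M-V/def2-TZVP//B3LYP-D3(BJ)/def2-SVP, the gas phase, with a barrier measured from the separated molecules. The calculation finds an 11.7 kcal/mol barrier in electronic energy above the separated molecules at ωB97M-V/def2-TZVP//B3LYP-D3(BJ)/def2-SVP in the gas phase. The blind forecast of 15.0 kcal/mol for the barrier in electronic energy above the separated molecules at ωB97M-V/def2-TZVP//B3LYP-D3(BJ)/def2-SVP in the gas phase lies 3.3 kcal/mol over the calculated value.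

Where does the count begin? The two partners also form a complex, and from that second starting point the climb comes out as a 15.8 kcal/mol barrier in electronic energy above the complex of the two partners at ωB97M-V/def2-TZVP//B3LYP-D3(BJ)/def2-SVP in the gas phase.

How far apart do the two zeros lie? Counted from the complex of the two partners the barrier in electronic energy at B3LYP-D3(BJ)/def2-SVP in the gas phase is 6.9 kcal/mol higher than counted from the separated molecules. One caution: in a basis of this size each partner borrows the other's basis functions once the two are close, which lowers the complex and the transition state by a few kcal/mol against the separated molecules (basis-set superposition).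

How does the method enter? Level after level on the same structures (the saddle point and the minima on both sides, from B3LYP-D3(BJ)/def2-SVP), the barrier in electronic energy above the separated molecules in the gas phase reads 4.6 kcal/mol at B3LYP-D3(BJ)/def2-SVP, 5.6 kcal/mol at PBE0-D3(BJ)/def2-TZVP, 12.9 kcal/mol at ωB97X-D/def2-TZVP and 11.7 kcal/mol at ωB97M-V/def2-TZVP. Taken singly, going from B3LYP-D3(BJ)/def2-SVP to PBE0-D3(BJ)/def2-TZVP//B3LYP-D3(BJ)/def2-SVP, in electronic energy in the gas phase, moves the barrier, counted from the separated molecules, by 1.0 kcal/mol: the two values count as about the same. Along the same line, going from B3LYP-D3(BJ)/def2-SVP to ωB97X-D/def2-TZVP//B3LYP-D3(BJ)/def2-SVP, in electronic energy in the gas phase, raises the barrier, counted from the separated molecules, by 8.3 kcal/mol.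

Last comes the medium, tried in four continuum forms. At B3LYP-D3(BJ)/def2-SVP, in electronic energy, a conductor-like polarizable continuum model of acetonitrile in place of the gas phase lowers the barrier, counted from the separated molecules, by 1.4 kcal/mol. In the second form, at B3LYP-D3(BJ)/def2-SVP, in electronic energy, the SMD (solvation model based on density) continuum model of acetonitrile in place of the gas phase moves the barrier, counted from the separated molecules, by 0.8 kcal/mol: the two values count as about the same. In the third, at B3LYP-D3(BJ)/def2-SVP, in electronic energy, a conductor-like polarizable continuum model of toluene in place of the gas phase moves the barrier, counted from the separated molecules, by 0.7 kcal/mol: the two values count as about the same. In the fourth, at B3LYP-D3(BJ)/def2-SVP, in electronic energy, the SMD (solvation model based on density) continuum model of toluene in place of the gas phase moves the barrier, counted from the separated molecules, by 0.3 kcal/mol: the two values count as about the same.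

Where does the step lead? The step has a -46.0 kcal/mol reaction energy in electronic energy between the separate, relaxed molecules of the two sides at ωB97M-V/def2-TZVP//B3LYP-D3(BJ)/def2-SVP in the gas phase. The blind forecast of -37.0 kcal/mol for the reaction energy in electronic energy between the separate, relaxed molecules of the two sides at ωB97M-V/def2-TZVP//B3LYP-D3(BJ)/def2-SVP in the gas phase lies 9.0 kcal/mol over the calculated value. The path's ends show a -41.9 kcal/mol reaction energy in electronic energy between the minima at the two ends of the path at ωB97M-V/def2-TZVP//B3LYP-D3(BJ)/def2-SVP in the gas phase. The same ends show a -37.8 kcal/mol reaction energy in electronic energy between the minima at the two ends of the path at B3LYP-D3(BJ)/def2-SVP in the gas phase.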